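`CC(C)(C)O[C@@H:7]([CH2:3][CH:4]=[CH2:9])[CH:5]=[CH2:1]>>CC(C)(C)O/[CH:7]=[CH:5]/[CH2:1][CH2:9][CH:4]=[CH2:3]`

`c1ccc(O[C@H:7]([CH2:3][CH:4]=[CH2:9])[CH:5]=[CH2:1])cc1>>c1ccc(O/[CH:7]=[CH:5]/[CH2:1][CH2:9][CH:4]=[CH2:3])cc1`

The pair shown is made of two reactions of a single class: from left to right as drawn, a Cope rearrangement each time.

One group separates the two structures: the tert-butoxy member carries a tert-butoxy group on C7, and the phenoxy member carries a phenoxy group on that same carbon. On the left-hand side of each reaction stands an open-chain diene. Its C7 bears the oxygen of the varied group, a vinyl arm made of C5 and C1, and an allyl arm that runs through C3 and C4 to C9; the double bonds are C5-C1 and C4-C9. On the right-hand side stands an open-chain isomer in which the six labelled carbons are linked in the sequence C7, C5, C1, C9, C4, C3, with the varied group at the C7 end. The new bond C9-C1 forms between the two terminal methylene carbons, and C3-C7 breaks. C4-C3 rises to a double bond, as does C7-C5, while C9-C4 and C5-C1 each drop to a single bond. The varied group therefore sits on an atom whose bonds change, on both sides: on the left-hand side C7 is an end of the breaking C3-C7 bond, and on the right-hand side it is an end of the C7-C5 double bond. The tert-butyl and phenyl parts are attached through the oxygen, one atom away from C7.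

Neither the kind of energy nor the medium changes: each number is an electronic reaction energy in the gas phase; structures are not part of the comparison: reactants and products are those optimised at B3LYP-D3(BJ)/def2-SVP for both levels; for both members the reaction energy is taken between the reactant and the product, each at its lowest located minimum, right-hand side less left-hand side; a difference of 1.0 kcal/mol or less is too close to call; above that, the lower reaction energy is the more negative or less positive one.

Taken at M06-2X/def2-TZVP, the reaction energy is -2.6 kcal/mol in the tert-butoxy member's case and -1.5 kcal/mol in the phenoxy member's: the tert-butoxy member is lower in reaction energy by 1.1 kcal/mol.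

At ωB97M-V/def2-TZVP the tert-butoxy member shows a reaction energy of -2.2 kcal/mol, the phenoxy member one of -1.2 kcal/mol: a difference of 1.0 kcal/mol, too close to call.

The difference, the phenoxy member's reaction energy less the tert-butoxy member's, is itself a reaction energy: that of a formal exchange, the phenoxy member's reaction run forwards and the tert-butoxy member's run backwards.

The tert-butoxy member's reaction energy shifts by +0.4 kcal/mol between M06-2X/def2-TZVP and ωB97M-V/def2-TZVP; the phenoxy member's shifts by +0.3 kcal/mol; that takes the difference from +1.1 kcal/mol to +1.0 kcal/mol: a change of 0.1 kcal/mol.

The count for this class covers 247 pairs built from 191 reactions: signs aside, the median is 0.4 kcal/mol for a reaction energy's shift and 0.4 kcal/mol for a difference's change, and 0.7 kcal/mol bounds the change in eight pairs out of ten; a lower member is named at M06-2X/def2-TZVP in 178 pairs; at ωB97M-V/def2-TZVP that member stays lower in 159, gives way in none, and the call is too close in 19; this pair is part of that count.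

For a pair of the class that was not counted, no correction is applied: the difference at M06-2X/def2-TZVP is taken over at ωB97M-V/def2-TZVP, and eight times out of ten that misses by 0.7 kcal/mol or less; the lower member stays the lower in 159 of 178 pairs that can be ranked; for a single reaction energy the median shift, 0.4 kcal/mol, is not above the 0.4 kcal/mol by which a difference changes; agreement between the two settings is counted; the accuracy of either level is a separate matter.

This pair's own difference changes by 0.1 kcal/mol between the two settings, within the rule's 0.7 kcal/mol; the tert-butoxy member lies lower at M06-2X/def2-TZVP, while at ωB97M-V/def2-TZVP no lower member can be named.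

How often such an estimate holds was counted on some computed cases of the class; for further cases it may hold less often.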